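`C[n:9]1[n:7][n:3][c:8](-c2ccc(Cc3ccccc3)o2)[n:4]1`

A methyl group sits on N9 and a furan ring sits on C8 in the reaction as drawn, `C[n:9]1[n:7][n:3][c:8](-c2ccc(Cc3ccccc3)o2)[n:4]1>>C[N-:9][N+:4]#[C:8]c1ccc(Cc2ccccc2)o1.[N:7]#[N:3]`. The step drawn here, read from left to right, is a loss of dinitrogen from a 2,5-disubstituted tetrazole to a nitrile imine.

The reactant is one neutral molecule. Its tetrazole ring has five members, four nitrogen atoms and one carbon atom, in the sequence N9, N7, N3, C8, N4 and back to N9. The methyl group is the one substituent on a ring nitrogen; N7, N3 and N4 carry no group. N9 stands between N7 and N4, and C8 stands between N3 and N4. The furan is joined to C8 through a carbon atom next to its oxygen, and the other carbon atom next to that oxygen bears a benzyl group, a methylene link to a phenyl ring. Neither the furan nor the benzyl group holds a labelled atom, and each is drawn the same on both sides of the arrow.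

Two ring bonds break, C8-N3 and N9-N7. N7 and N3 are joined to each other and lie between these two bonds in the ring, so the ring opens and the pair leaves as dinitrogen, with N7-N3 drawn as a triple bond. The other product is an open chain, the nitrile imine. In it, C8-N4 is drawn as a triple bond, C8 keeps the furan ring, N4 bears a formal positive charge and remains joined to N9, and N9 bears a formal negative charge beside its methyl group.

On geometries from B3LYP-D3(BJ)/def2-SVP throughout: electronic energies in the gas phase, with barriers from the reactant at its lowest located minimum. This step's barrier reads 43.3 kcal/mol at B3LYP-D3(BJ)/def2-SVP and 50.8 kcal/mol at ωB97M-V/def2-TZVP, a move by +7.5 kcal/mol. The class's own record, 125 steps computed alike: a median move of +7.9 kcal/mol, eight of ten from +6.8 kcal/mol to +9.0 kcal/mol: this step lies inside that span. For a next step of this class computed alike: add the class's median to the barrier at B3LYP-D3(BJ)/def2-SVP and allow for 1.1 kcal/mol: so near the sum came to the barrier at ωB97M-V/def2-TZVP in eight of ten or more of these steps. This step's own sum, 51.2 kcal/mol, misses its barrier at ωB97M-V/def2-TZVP by 0.4 kcal/mol: within the allowance.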